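`Clc1ccc(/[CH:6]=[CH:3]\[CH2:8][SiH3:2])cc1`

Si2-C6 has to be made and Si2-C8 has to be broken, and these two bonds are the heart of `Clc1ccc(/[CH:6]=[CH:3]\[CH2:8][SiH3:2])cc1>>Clc1ccc([C@@H:6]([SiH3:2])[CH:3]=[CH2:8])cc1`. The step drawn here, read from left to right, is a 1,3-silyl shift of an allylsilane.

What is the molecule on the left? It is built on a chain of three carbons, C6, C3 and C8, with a double bond between C6 and C3 and a single bond between C3 and C8. Silicon, Si2, is attached to the chain at C8, and it carries three hydrogens and no other group.

What is the molecule on the right? It has the same atoms, joined differently. The double bond of the chain now lies between C3 and C8, which makes C8 a methylene end, and Si2 is attached at C6. As drawn, C6 is now a stereocentre with four different groups on it: a hydrogen, the silyl group, the aromatic ring and C3.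

What happens between the carbons? No carbon-carbon bond breaks. C3-C6 drops to a single bond and C8-C3 rises to a double bond, so the double bond of the chain shifts by one position. Si2-C6 forms and Si2-C8 breaks, so silicon passes from one end of the three-carbon chain to the other, and C3 is the atom between those two ends.

What do the reacting atoms bear? C6 carries one hydrogen and a para-chlorophenyl ring on both sides of the reaction, and it is the atom that receives silicon. C3 carries one hydrogen on both sides. C8, the atom that silicon leaves, carries two hydrogens on both sides. The aromatic ring is therefore the one group on the chain other than hydrogen and silyl, and it stands at C6.

Does the chlorine take part? Its bond to the ring is the same on both sides as drawn, and it stands on the ring carbon opposite the one joined to C6.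

Counted from the minimum at the reactant end of the path, the energies are electronic, at B3LYP-D3(BJ)/def2-SVP in the gas phase; how far a bond has come is measured by the share made of its change in Wiberg bond order from end to end of the path. The step has a barrier of 47.2 kcal/mol and a reaction energy of +4.2 kcal/mol. The saddle point in numbers: Si2-C6 2.40 Å (bond order 0.21) and Si2-C8 2.42 Å (bond order 0.21). There the two forming and breaking bonds have come 49% of their way on the mean; in its class, 45 steps computed alike, the median is 52% and eight of ten lie between 50% and 54%: this step lies at the lower edge of that span, within a point of its end. Halved at the median of their reaction energies, +4.2 kcal/mol, these steps show a median of 51% at the saddle points of the less uphill half and of 53% in the other half: in this class the bonds have come less far at the saddle points of the less uphill steps; this step is of the less uphill half. Three classes computed alike, in the order of their median reaction energies, each with that median and with the median of how far the bonds have come at its saddle points: 1,474 steps of the kind a 1,3-dipolar cycloaddition of a nitrile oxide to an alkene: -34.6 kcal/mol, 26%; 210 steps of the kind a four-electron ring opening of a 2H-oxete: -27.6 kcal/mol, 48%; this step's own class, 45 steps: +4.2 kcal/mol, 52%. Of every 100 steps of this step's class 0 have the bond in Si2-C6's place further along at the saddle point, 100 the one in Si2-C8's place, and in 0 the two are level or no call can be made; in this step Si2-C8 is the further along. In this step's class the bonds have come within 2 points of the class's median in eight of ten or more of the steps: so much to allow for on a next step of the class; less far the less uphill that next step is. At the more reliable ωB97M-V/def2-TZVP the median reaction energy for the 1,3-dipolar cycloaddition of a nitrile oxide to an alkene would be about -45 kcal/mol in place of -34.6 kcal/mol.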